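`C[S@:2](=[O:3])[CH2:9][CH2:6]C(F)(F)C(F)(F)F>>C[S:2][OH:3].FC(F)(F)C(F)(F)[CH:6]=[CH2:9]`

`COc1ccccc1[CH2:6][CH2:9][S@@:2](C)=[O:3]>>COc1ccccc1[CH:6]=[CH2:9].C[S:2][OH:3]`

The two reactions shown share their class: either one, taken from left to right as drawn, is a sulfoxide syn elimination.

Shared by both reactions: a sulfoxide whose sulfur, S2, carries a methyl group and is tied through C9 to C6. Each left-hand side is one molecule. S2 has a double bond to O3 and a single bond to C9, C9 is a methylene joined to C6, and C6 holds H6, a second hydrogen and the varied group. Each right-hand side is two molecules. One is identical for both members: methyl on S2, S2 singly bonded to O3, and O3 carrying the former H6. The other is an alkene with C9 as its terminal methylene and C6 as its inner carbon.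

New on the right, for both members: the H6-O3 bond forms, and C6-C9 rises to a double bond. Gone: the H6-C6 bond and the C9-S2 bond. The bond from sulfur to oxygen is drawn double on the left and single on the right.

The one group that differs sits directly on C6, an atom whose bonds change, on both sides of each reaction. In the pentafluoroethyl member it is the pentafluoroethyl group, attached through its difluorinated carbon. In the 2-methoxyphenyl member it is a benzene ring, attached through a ring carbon whose ring neighbour bears the methoxy group.

Lower means more negative or less positive, and a lower member is named only where the two differ by more than 1.0 kcal/mol; the four numbers rest on the structures optimised at B3LYP-D3(BJ)/def2-SVP, on which the harmonic frequencies are computed at the same level; the reaction energies compared come from the single level B3LYP-D3(BJ)/def2-SVP, for the gas phase; right-hand side less left-hand side, taken between the separate, relaxed molecules of the two sides: that is either member's reaction energy; each free energy is that of ideal gases at 1 atm and 298.15 K; both reactions split one molecule into two; the entropy gained with the new free motion enters only the free energy, with a minus sign.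

The pentafluoroethyl member has a reaction energy of 14.8 kcal/mol in electronic energy, the 2-methoxyphenyl member one of 12.2 kcal/mol: a difference of 2.6 kcal/mol, and the 2-methoxyphenyl member lies lower.

In free energy the pentafluoroethyl member shows a reaction energy of -0.4 kcal/mol, the 2-methoxyphenyl member one of -3.5 kcal/mol; the 2-methoxyphenyl member's reaction energy is the lower of the two, by 3.1 kcal/mol.

On paper, the 2-methoxyphenyl member's reaction forwards and the pentafluoroethyl member's backwards add up to an exchange, whose energy is the 2-methoxyphenyl member's reaction energy less the pentafluoroethyl member's.

The step from electronic energy to free energy changes the reaction energy of the pentafluoroethyl member by -15.2 kcal/mol and that of the 2-methoxyphenyl member by -15.7 kcal/mol; the difference reads -2.6 kcal/mol in electronic energy and -3.1 kcal/mol in free energy and so changes by 0.5 kcal/mol.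

Within the class (74 counted pairs from 69 reactions), one reaction energy shifts by 15.5 kcal/mol and a pair's difference by 0.8 kcal/mol (median sizes); in eight pairs out of ten the difference changes by 1.5 kcal/mol at most; of 47 pairs with a lower member in electronic energy, that member is still the lower in free energy in 40, the other one in none, and the call is too close in 7; this pair is part of that count.

On a further pair from this class, no correction is applied: the difference in electronic energy is taken over in free energy, and eight times out of ten that misses by 1.5 kcal/mol or less; in 40 of the 47 ranked pairs the lower member stays the same; single reaction energies are shifted at least twice as much, 15.5 kcal/mol against 0.8 kcal/mol in the median; the accuracy of the harmonic treatment is not what these counts test.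

This pair's own difference changes by 0.5 kcal/mol between the two settings, within the rule's 1.5 kcal/mol; the 2-methoxyphenyl member stays the lower member, in electronic energy and in free energy.

How often such an estimate holds was counted on some computed cases of the class; for further cases it may hold less often.

The def2-SVP basis is too small for the bonds of oxidised sulfur. B3LYP-D3(BJ)/def2-SVP puts the electronic reaction energies too low: on the same geometries ωB97M-V/def2-TZVP gives +21.1 kcal/mol for the pentafluoroethyl member and +20.0 kcal/mol for the 2-methoxyphenyl member. In free energy that makes +5.9 kcal/mol for the pentafluoroethyl member and +4.3 kcal/mol for the 2-methoxyphenyl member, which is uphill, not downhill.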